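`[Rh+2:5]<-1<-2<-3<-4([O:2]C(C(C)(C)C)=[O:1])(<-[c]5(C)[c]4([c]1([c]3([c-]25C)C)C)C)<-[n:4]1c(cc(cc1-c1[cH:3]n(C)nn1)C(=O)NCC)Cc1ccc(F)cc1`

Across this step Rh5 keeps N4 of the pyridine and O2 of the carboxyl group, while the fluorobenzyl arm, the ethyl amide and the methyl on the triazole stay where they are. Drawn as a whole, the step reads `[Rh+2:5]<-1<-2<-3<-4([O:2]C(C(C)(C)C)=[O:1])(<-[c]5(C)[c]4([c]1([c]3([c-]25C)C)C)C)<-[n:4]1c(cc(cc1-c1[cH:3]n(C)nn1)C(=O)NCC)Cc1ccc(F)cc1>>[Rh+2:5]<-1<-2<-3<-4<-5(<-[O:2]=C(C(C)(C)C)[OH:1])([c:3]6n(nnc6-c6[n:4]5c(cc(C(NCC)=O)c6)Cc5ccc(cc5)F)C)<-[c]5(C)[c]1([c]2(C)[c-]4([c]35C)C)C`. What happens here is a carbon-hydrogen cleavage at rhodium in which a bound carboxylate takes the hydrogen. The ligands of Rh5 at the start include pentamethylcyclopentadienyl and pivalate. A neural network potential named OrbMol v2 produced the structures and energies. At the start C3 is within reach of Rh5, a contact that is not drawn. As drawn, Rh5-C3 and H3-O1 form, and C3-H3 breaks. At the end O1 carries the former H3 as the hydroxyl of pivalic acid, which stays on Rh5 through O2. The whole carries one positive charge, and the counterion was left out. The barrier starts from the form with one free carboxylate arm, not from the chelate.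

The forecaster saw the structures, the kind of step and a remark on the starting form, and no number. It read the metal as already holding the methylated ring, N4 and O2, with O1 free to reach H3, and it took the triazole to have swung toward rhodium, leaving little cost for opening a site. What remained, it reasoned, was the twist that brought the two rings toward coplanarity and the stretch of the bond. It judged the triazole carbon fairly acidic, its ring being electron-poor and the cationic metal adding to this, and it counted pivalate a good internal base. The benzyl group beside N4, it thought, pressed on the methylated ring and tilted the pyridine, giving back part of that gain, and it called the barrier moderate. For the end it weighed a strong rhodium-carbon bond against a neutral acid, a weaker ligand than a carboxylate in the gas phase, and it concluded that the step ran slightly uphill. It pictured the saddle point as a typical concerted transfer, with the new metal-carbon bond largely formed, the old bond clearly stretched and the proton about midway to O1.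

OrbMol v2 approximates ωB97M-V/def2-TZVPD; a small network taught at that level on like steps corrected its electronic energies. The electronic energies include no zero-point energy, and a hydrogen moves in this step. Gas-phase electronic energy is meant, counted from the first minimum. The calculation returns a saddle point 7.8 kcal/mol above the start. The barrier rests on one starting conformer. Counted from the start, the final form is 4.6 kcal/mol lower. The guess of 14.0 kcal/mol for the barrier came out 6.2 kcal/mol too high, and on the end minus the start the forecaster offered 2.0 kcal/mol, which is 6.6 kcal/mol too high.

The geometries follow the same three points. Rh5-C3 runs from 2.64 Å through 2.27 Å at the saddle point to 2.03 Å. The guess for Rh5-C3 in the transition structure, 2.20 Å, came out 0.07 Å too short. At the start C3-H3 is 1.08 Å, at the transition state 1.35 Å, and at the transition state H3-O1 is 1.27 Å, at the end 0.98 Å. The guess for C3-H3 at the saddle, 1.33 Å, lay 0.02 Å too short. The angle C3-H3-O1 measures 175° in the transition state. At the start Rh5-O2 is 2.05 Å, at the saddle point 2.10 Å, at the end 2.16 Å, and at the start Rh5-N4 is 2.12 Å, at the transition state 2.15 Å, at the end 2.17 Å. At the saddle point the angle O2-Rh5-C3 comes to 96°. The new bond closes a ring made up of Rh5, C3, the triazole carbon beside it, the pyridine carbon bonded to that, and N4, and at the transition state the angle N4-Rh5-C3 is 77°, at the end 77°.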